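Question: for the rearrangement `CO[C:1](=[CH2:8])[O:6][CH2:9]/[CH:2]=[CH:7]/C1OCCO1>>CO[C:1]([CH2:8][C@@H:7](C1OCCO1)[CH:2]=[CH2:9])=[O:6]`, how does the computed barrier depend on the level of theory at which the energy is evaluated?

Answer: start with the bonds. C8-C7 forms and O6-C9 breaks. Around them the multiple bonds are redrawn. C1-O6 rises to a double bond, which gives the carbonyl of the methyl ester in the product. C9-C2 rises to a double bond and becomes the vinyl group. C8-C1 drops to a single bond. C2-C7 drops to a single bond. The reactant `[CH2:8]=[C:1](OC)[O:6][CH2:9]/[CH:2]=[CH:7]/C1OCCO1` carries a methoxy group on C1 and a dioxolane ring on C7; both groups are unchanged in the product `[CH2:9]=[CH:2][C@@H:7]([CH2:8][C:1](=[O:6])OC)C1OCCO1`, where C7 has become a stereocentre. At the saddle point the reacting atoms C1, O6, C9, C2, C7 and C8 form a ring of six atoms, and its shape is a boat.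

The saddle point and the minima on both sides were optimised at B3LYP-D3(BJ)/def2-SVP in the gas phase, and every other level is a single point on those geometries. Two things are open. What does each change of level do to the barrier? How high is the barrier at each level?

An energy needs its convention: the level is B3LYP-D3(BJ)/def2-SVP in the gas phase and the energies are given in electronic energy, unless something else is named; a barrier is counted from the reactant at its lowest located minimum.

The shifts are taken one level after another, each counted from the level of the geometries. With the small basis set kept, in electronic energy in the gas phase, the change from B3LYP-D3(BJ)/def2-SVP to PBE0-D3(BJ)/def2-SVP//B3LYP-D3(BJ)/def2-SVP raises the barrier, counted from the reactant at its lowest located minimum, by 3.7 kcal/mol. With the triple-zeta basis set, in electronic energy in the gas phase, the change from B3LYP-D3(BJ)/def2-SVP to PBE0-D3(BJ)/def2-TZVP//B3LYP-D3(BJ)/def2-SVP raises the barrier, counted from the reactant at its lowest located minimum, by 3.4 kcal/mol. Next come the two range-separated levels: in electronic energy in the gas phase, the change from B3LYP-D3(BJ)/def2-SVP to ωB97X-D/6-311+G(d,p)//B3LYP-D3(BJ)/def2-SVP raises the barrier, counted from the reactant at its lowest located minimum, by 5.2 kcal/mol. Finally, in electronic energy in the gas phase, the change from B3LYP-D3(BJ)/def2-SVP to ωB97X-D/def2-TZVP//B3LYP-D3(BJ)/def2-SVP raises the barrier, counted from the reactant at its lowest located minimum, by 6.4 kcal/mol.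

Now the barriers themselves, in the same order of levels: on the geometries optimised at B3LYP-D3(BJ)/def2-SVP, the saddle point's and those of the minima on both sides, the barrier in electronic energy above the reactant at its lowest located minimum in the gas phase comes to 19.8 kcal/mol at B3LYP-D3(BJ)/def2-SVP, 23.6 kcal/mol at PBE0-D3(BJ)/def2-SVP, 23.2 kcal/mol at PBE0-D3(BJ)/def2-TZVP, 25.0 kcal/mol at ωB97X-D/6-311+G(d,p) and 26.2 kcal/mol at ωB97X-D/def2-TZVP.

The reaction energies form a separate set of values. The starting value is a reaction energy of -38.0 kcal/mol in electronic energy between the separate, relaxed molecules of the two sides at B3LYP-D3(BJ)/def2-SVP in the gas phase. The single points of the second kind yield a reaction energy of -38.7 kcal/mol in electronic energy between the separate, relaxed molecules of the two sides at PBE0-D3(BJ)/def2-SVP//B3LYP-D3(BJ)/def2-SVP in the gas phase and a reaction energy of -36.5 kcal/mol in electronic energy between the separate, relaxed molecules of the two sides at PBE0-D3(BJ)/def2-TZVP//B3LYP-D3(BJ)/def2-SVP in the gas phase. The remaining two single points yield a reaction energy of -39.4 kcal/mol in electronic energy between the separate, relaxed molecules of the two sides at ωB97X-D/6-311+G(d,p)//B3LYP-D3(BJ)/def2-SVP in the gas phase and a reaction energy of -37.6 kcal/mol in electronic energy between the separate, relaxed molecules of the two sides at ωB97X-D/def2-TZVP//B3LYP-D3(BJ)/def2-SVP in the gas phase.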